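The bonds to make and break are all in the labels of `C[C:5](O[C:1](C)(O)[CH:7](C)[OH:9])=[O:8]>>C[C:5]1([OH:8])O[C:1]1(C)O.C[CH:7]=[O:9]`.

What changes in this step is this: a carbon-carbon bond forms, a hydrogen-oxygen bond forms, a carbon-carbon bond breaks, a hydrogen-oxygen bond breaks, a carbon-oxygen single bond becomes a double bond and a carbon-oxygen double bond becomes a single bond; the class of this step holds steps that start from one molecule, taken from two public data sets and computed anew, that share one pattern of such changes with it. Membership goes by the changing bonds and by which of them share an atom, not by what else the molecule bears; the largest member has 10 non-hydrogen atoms.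

Reading the drawing: one molecule goes in, and it's an acetate ester. C5 is the carbonyl carbon, bearing a methyl group, the double-bonded O8 and the ester oxygen. The ester oxygen links it to C1, a carbon with four neighbours: that same oxygen, a methyl group, a hydroxyl group and C7. C7 bears a hydrogen, a methyl group and the hydroxyl group made of O9 and H9. Worth keeping straight: C1 and C5 carry no hydrogen of their own, while C7 carries one, and the hydrogen that moves is the one on O9.

Two bonds form and two break. O9-H9 breaks and O8-H9 forms, which hands H9 from one oxygen to the other. C1-C7 breaks and C1-C5 forms, joining two carbons that the ester oxygen already links. C7-O9 rises to a double bond, and C5-O8 drops to a single bond. At the saddle point the reacting atoms C1, C5, O8, H9, O9 and C7 form a ring of six atoms.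

Two molecules come out. One is an epoxide, whose new three-membered ring is C1, C5 and the former ester oxygen, with C5 now bearing a hydroxyl group through O8. The other is acetaldehyde, its carbonyl group made of C7 and O9.

The geometries come from B3LYP-D3(BJ)/def2-SVP; the barriers, electronic energies in the gas phase, count from the minimum at the reactant end of the path. This step's barrier reads 72.8 kcal/mol at M06-2X/def2-TZVP and 74.9 kcal/mol at ωB97M-V/def2-TZVP, a move by +2.1 kcal/mol. The 178 steps of its class computed alike show +0.4 kcal/mol in the median for that change, eight of ten between -0.5 kcal/mol and +2.2 kcal/mol: this step lies inside that span. The class's median move is small, +0.4 kcal/mol, so it is the allowance that counts; take the barrier at M06-2X/def2-TZVP of a next step computed alike and add the median of its class; the barrier at ωB97M-V/def2-TZVP should lie within 1.8 kcal/mol of that: it held in eight of ten or more of these steps. With nothing added this step's barriers at M06-2X/def2-TZVP and at ωB97M-V/def2-TZVP lie 2.1 kcal/mol apart; once the median is added the distance is 1.7 kcal/mol (the sum: 73.2 kcal/mol): within the allowance. The 178 steps counted include this step.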